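In `C/[N:4]=[C:9](C)/[CH:3]=[C:5](/C)[O:1][C:2](=O)c1ccoc1>>C[N:4](/[C:9](C)=[CH:3]\[C:5](C)=[O:1])[C:2](=O)c1ccoc1` the groups on and next to the reacting atoms can be read from the drawing.

What does the reactant carry at its two ends? At one end stands an ester group. O1 is bonded to C5 and to the carbonyl carbon C2, and C2 carries a doubly bonded oxygen and a furan ring, joined through a ring carbon that has no bond to the ring oxygen. At the other end stands an imine. N4 carries a methyl group and is double-bonded to C9.

What lies between these two ends? C9 carries a methyl group and is singly bonded to C3, a carbon with one hydrogen. C3 is double-bonded to C5, and C5 carries a methyl group beside O1. The oxygen end of the chain is an enol ester, and C2 is bonded to O1 alone among the chain atoms.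

What does the product carry at the same atoms? N4 has three carbon neighbours: its methyl group, C9 and C2. This nitrogen belongs to a tertiary amide, with the furan ring still on C2. O1 has C5 as its one neighbour, and C5, with its methyl group, is the carbon of a ketone. C9 keeps its methyl group, and C3 keeps its hydrogen.

As drawn, from left to right, this step is a 1,5-shift of an acyl group from oxygen to nitrogen.

Which bonds are made and lost between the labelled atoms? N4-C2 forms and O1-C2 breaks. C2 goes from O1 to N4 in the same step, and it takes its doubly bonded oxygen and its furan ring with it.

What happens along the chain between O1 and N4? The drawn double bonds change places. C5-O1 rises to a double bond, and C9-C3 rises to a double bond. N4-C9 drops to a single bond, and C3-C5 drops to a single bond. The chain O1, C5, C3, C9, N4 stays whole from end to end of the step, and the three methyl groups stay on the atoms that carry them in the reactant.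

Counted from the minimum at the reactant end of the path, the energies are electronic, at B3LYP-D3(BJ)/def2-SVP in the gas phase; how far a bond has come is measured by the share made of its change in Wiberg bond order from end to end of the path. This step's barrier is 6.8 kcal/mol and its reaction energy -6.4 kcal/mol. The saddle point has N4-C2 at 1.84 Å (bond order 0.47) and O1-C2 at 1.52 Å (bond order 0.71).

At the saddle point the two forming and breaking bonds have come 35% of their way on the mean; its class, 35 steps computed alike, has a median of 37%, with eight of ten from 31% to 41%: this step lies inside that span. Up to a reaction energy of -6.4 kcal/mol, their median, these steps make up the more downhill half, with saddle points at a median of 35%; the other half at 37%: in this class the bonds have come less far at the saddle points of the more downhill steps; this step is of the more downhill half. Three classes computed alike, in the order of their median reaction energies, each with that median and with the median of how far the bonds have come at its saddle points: 69 steps of the kind a 1,3-dipolar cycloaddition of a nitrile oxide to a nitrile: -52.6 kcal/mol, 21%; 61 steps of the kind a 1,3-dipolar cycloaddition of a diazo compound to a nitrile: -9.4 kcal/mol, 33%; this step's own class, 35 steps: -6.4 kcal/mol, 37%. On a next step of this step's class allow for 6 points to either side of the class's median: eight of ten or more of its steps lie within that; less far the more downhill that next step is.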